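What the forecaster could see: the structures, the bonds that change, the level, the medium and what was asked. What it could not see: any number of the calculation.

The step as drawn: `C[N:8]=[N+:4]=[N-:7].C[C:9]#[C:6]c1ccco1>>C[n:8]1[n:4][n:7][c:9](C)[c:6]1-c1ccco1`. The step drawn here, read from left to right, is a 1,3-dipolar cycloaddition of an azide to an alkyne. Partner A is `C[N:8]=[N+:4]=[N-:7]`, which bears N4, N7 and N8, and partner B is `C[C:9]#[C:6]c1ccco1`, which bears C6 and C9.

Reading the drawing: in the azide chain the methyl group sits on N8, N4 is the central nitrogen and N7 is the terminal one. In the alkyne, C9 carries a methyl group and C6 carries the furan ring. The bonds N8-C6 and N7-C9 form, and the new five-membered ring holds N8, N4, N7, C9 and C6.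

Now the forecaster's line of thought. The forecaster reasoned that the azide must bend and the alkyne must distort before the orbital overlap pays off. It reasoned that neither partner is strongly polarized. It thought the furan ring would conjugate with the alkyne and lower its distortion cost a little. An internal alkyne should cost more than a terminal one. The methyl group on N8 beside the furan-bearing C6 should add to the barrier too. The loss of translational and rotational entropy should add to the climb from the separated molecules. The forecaster inferred a figure for the free-energy barrier from these items.

On the geometry, the forecaster expected both new bonds to form at one saddle point. It mistook N7 for the more nucleophilic nitrogen toward the alkyne, though in an azide that is the substituted nitrogen, here N8, and it reasoned that N7-C9 should be the shorter of the two forming bonds. The forecaster reasoned that a large share of the reaction energy would come free past the saddle point. It expected long bonds there and an early transition state.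

On to the calculation, geometry to begin with. The optimised saddle point has N8-C6 measuring 2.23 Å at the transition state, and the forecast of 2.30 Å for N8-C6 is 0.07 Å longer than the calculated value and counts as a hit. The other forming bond is N7-C9 measuring 2.14 Å. The forecast of 2.20 Å for N7-C9 is 0.06 Å longer than the calculated value and counts as a hit. For scale, the path closes with N8-C6 measuring 1.37 Å at the product end of the path and N7-C9 measuring 1.36 Å.

How far along is the saddle point? Charges are IAO charges and bond orders are Wiberg bond orders in the IAO basis, at B3LYP-D3(BJ)/def2-SVP. Along the path the bonds change in one stage. The new bonds stand at N8-C6 with a bond order of 0.25 at the transition state and N7-C9 with a bond order of 0.30. The bonds of the old frameworks stand at N8-N4 with a bond order of 1.49, N4-N7 with a bond order of 2.09 and C6-C9 with a bond order of 2.38. N8-C6 has made 21% of its change in bond order, and N7-C9 has made 22% of its change in bond order. At the transition state, N7-C9 and N8-C6 are about equally far along, with a synchronicity of 0.96 at the transition state. On average the two forming bonds stand at 21% of their change in bond order at the transition state, and the blind forecast that the transition state would be early holds: the transition state is early.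

Energies last, and a convention for them: here the level is ωB97M-V/def2-TZVP//B3LYP-D3(BJ)/def2-SVP in the gas phase, energies are told in free energy (harmonic, 1 atm) and a barrier is measured from the separated molecules, save where something else is named. The two ends of the step are separated by a -55.7 kcal/mol reaction energy between the separate, relaxed molecules of the two sides, in free energy (harmonic, 1 atm) at ωB97M-V/def2-TZVP//B3LYP-D3(BJ)/def2-SVP in the gas phase. Split by partner, the 17.9 kcal/mol of electronic energy to distort partner A, the 10.9 kcal/mol of electronic energy to distort partner B and the electronic interaction energy of -14.2 kcal/mol between them add up to the barrier of 14.6 kcal/mol in electronic energy above the separated molecules at B3LYP-D3(BJ)/def2-SVP in the gas phase. For the frontier orbitals, the gap from the HOMO of partner B to the LUMO of partner A at B3LYP-D3(BJ)/def2-SVP, 5.1 eV, is smaller than the gap from the HOMO of partner A to the LUMO of partner B at B3LYP-D3(BJ)/def2-SVP, 6.4 eV.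

How high is the barrier, level by level? In the calculation, the barrier in free energy (harmonic, 1 atm) above the separated molecules in the gas phase, always with the saddle point and the minima on both sides as optimised at B3LYP-D3(BJ)/def2-SVP, comes to 27.6 kcal/mol at B3LYP-D3(BJ)/def2-SVP, 33.3 kcal/mol at B3LYP/6-31G(d), 31.7 kcal/mol at ωB97X-D/def2-SVP, 36.2 kcal/mol at ωB97X-D/def2-TZVP and 33.5 kcal/mol at ωB97M-V/def2-TZVP. The blind forecast of 35.0 kcal/mol for the barrier in free energy (harmonic, 1 atm) above the separated molecules at ωB97M-V/def2-TZVP//B3LYP-D3(BJ)/def2-SVP in the gas phase lies 1.5 kcal/mol over the calculated value and counts as a hit.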